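What does this step do to its atoms, and how far along its path does its saddle point lie compared with other steps of its kind?

Let us begin at the reactant end of the path, before any bond has started to change. The whole step, with its reacting atoms labelled, is `CC[C@@H:5]1[CH2:11][c:8]2[cH:2][cH:1][cH:10][cH:3][c:4]21>>CC/[CH:5]=[c:4]1/[c:8](=[CH2:11])[cH:2][cH:1][cH:10][cH:3]1`. The step drawn here, read from left to right, is an electrocyclic ring opening of a cyclobutene.

Take the left-hand structure atom by atom. It holds a benzene ring of six carbons: C8, C2, C1, C10, C3 and C4. C8 and C4 are neighbours in that ring, and they are also members of a four-membered ring. The other two members of the four-membered ring are C5 and C11, so this ring runs from C5 to C11, on to C8, on to C4 and back to C5.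

Now look at what the reacting atoms bear. C11 is a methylene carbon with two hydrogens, bonded to C5 and C8. C5 carries one hydrogen and an ethyl group, and it is a stereocentre as drawn. The ethyl group is the one substituent on the four-membered ring. C2, C1, C10 and C3 each carry a hydrogen.

Turn to the right-hand structure. The four-membered ring has gone and the six-membered ring remains, with a double bond leaving it at each of two neighbouring carbons. C4 is double-bonded to C5, which keeps its hydrogen and its ethyl group. C8 is double-bonded to C11, which is now a methylene end.

One bond breaks, C5-C11, and no bond forms between atoms that were apart. The other eight changes are changes of order between atoms that stay bonded. C5-C4 rises to a double bond. C8-C11 rises to a double bond. C8-C4 drops to a single bond. C3-C4 drops to a single bond. C8-C2 drops to a single bond. C1-C10 drops to a single bond. C2-C1 gains double-bond character. C10-C3 gains double-bond character.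

The path runs from the left-hand structure over the saddle point to the right-hand structure, and all nine of these bonds change along it.

Counted from the minimum at the reactant end of the path, the energies are electronic, at B3LYP-D3(BJ)/def2-SVP in the gas phase; how far a bond has come is measured by the share made of its change in Wiberg bond order from end to end of the path. The step has a barrier of 40.0 kcal/mol and a reaction energy of +14.8 kcal/mol. The saddle point has C5-C11 at 2.31 Å (bond order 0.58). At the saddle point the breaking bond has come 47% of its way; its class, 210 steps computed alike, has a median of 45%, with eight of ten from 41% to 49%: this step lies inside that span. Cut in two at their median reaction energy, -9.5 kcal/mol, these steps part so: the more downhill half has its saddle points at a median of 46%, the other half at 43%: 3 points apart, the more downhill half the further along, but step by step no tie bears it out (a correlation of +0.08 between reaction energy and progress): in this class the two halves do not part clearly; this step is of the less downhill half. Three classes, computed alike and ordered by their median reaction energies, each with that median and, behind it, the median of how far the bonds have come at its saddle points: 149 steps of the kind a 1,3-dipolar cycloaddition of a nitrile imine to an alkyne: -107.9 kcal/mol, 15%; 657 steps of the kind a 1,3-dipolar cycloaddition of a diazo compound to an alkene: -23.3 kcal/mol, 34%; this step's own class, 210 steps: -9.5 kcal/mol, 45%. On a next step of this step's class allow for 4 points to either side of the class's median: eight of ten or more of its steps lie within that. At the more reliable ωB97M-V/def2-TZVP the median reaction energy for the 1,3-dipolar cycloaddition of a diazo compound to an alkene would be about -31 kcal/mol in place of -23.3 kcal/mol.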